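As someone who makes rings like this one, I read the calculation from the drawing outward. At the reactant end of the path stand two partners, the diazo ester `COC(=O)C=[N+]=[N-]` and the alkyne `C#CCC(OC)OC`, and each bond is still as drawn on the left side of the reaction: `COC(=O)[CH:6]=[N+:7]=[N-:9].COC(C[C:8]#[CH:3])OC>>COC(=O)[C@@H:6]1[N:7]=[N:9][CH:3]=[C:8]1CC(OC)OC`.

The step drawn here, read from left to right, is a 1,3-dipolar cycloaddition of a diazo compound to an alkyne.

Start with the atoms. On the diazo partner, C6 carries one hydrogen and the methyl ester group and is joined to N7, which is joined in turn to the end nitrogen N9. N7 bears the formal plus charge and N9 the formal minus charge. On the alkyne, C3 is the end carbon with its one hydrogen, and C8 carries the side chain, a methylene group leading to a carbon with two methoxy groups.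

Now compare the two sides of the drawing. Two bonds form, C6-C8 and N9-C3. The five-membered ring on the right runs C6, N7, N9, C3, C8 and back to C6. C6-N7 drops to a single bond. C8-C3 is drawn triple on the left and double on the right. The ester group and the side chain stay attached where they were, and the drawn product carries no formal charges.

For the figures along the way, energies are given in electronic energy at B3LYP-D3(BJ)/def2-SVP in the gas phase and a barrier is counted from the complex of the two partners, unless something else is named. The bond orders are of Wiberg's kind, in the IAO basis.

The two distances to watch are C6-C8 and N9-C3, the gaps that become the new ring bonds. At 26% of the stretch of the path in which the bonds change, the electronic energy at B3LYP-D3(BJ)/def2-SVP in the gas phase is 23.4 kcal/mol above the complex of the two partners, with C6-C8 at 2.36 Å (bond order 0.20), N9-C3 at 2.27 Å (0.22).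

Where does the transition state lie? The transition state comes at 34% of the stretch of the path in which the bonds change.

How high does it stand? The calculation gives a 24.3 kcal/mol barrier at B3LYP-D3(BJ)/def2-SVP in the gas phase, in electronic energy, above the complex of the two partners. A second method on the same geometry gives a 26.0 kcal/mol barrier at ωB97M-V/def2-TZVP//B3LYP-D3(BJ)/def2-SVP in the gas phase, in electronic energy, above the complex of the two partners.

How far have the two forming bonds come at that point? The two forming bonds have made 29% of their change in bond order at the transition state, on average: by that measure (under 40% early, over 60% late) it is early; where it lies on the way, in per cent of the stretch, is another measure.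

The path has a single stage.

Beyond the transition state, the eye stays on C6-C8 and N9-C3. At 98% of the stretch of the path in which the bonds change, the electronic energy at B3LYP-D3(BJ)/def2-SVP in the gas phase is 26.8 kcal/mol below the complex of the two partners, with C6-C8 at 1.57 Å (bond order 0.95), N9-C3 at 1.53 Å (1.03).

The point at 98% of that stretch is not the path's end: its energy stands 11.3 kcal/mol above the minimum at the product end of the path. The step as a whole comes out with a -38.1 kcal/mol reaction energy at B3LYP-D3(BJ)/def2-SVP in the gas phase, in electronic energy, between the minima at the two ends of the path.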